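Which bonds have to be made and which broken in `CC(=O)[C:9]#[N+:2][O-:8].CC/[CH:5]=[CH:4]/C=O>>CC[C@H:5]1[O:8][N:2]=[C:9](C(C)=O)[C@@H:4]1C=O`? Two bonds form, C9-C4 and O8-C5. Nothing breaks outright: every atom of the two reactants stands in the product. C4-C5, drawn double in the reactant, drops to a single bond. C9-N2 is drawn triple in the reactant and double in the product. The formal plus on N2 and the formal minus on O8 are gone in the product as drawn.

What does each reactant bring to these bonds? The nitrile oxide brings a chain of three atoms, C9, N2 and O8, with an acetyl group on C9. The unsaturated aldehyde brings C4 and C5, with a formyl group on C4 and an ethyl group on C5.

Which end joins which? C9 joins C4 and O8 joins C5, so the carbon with the acetyl group stands next to the carbon with the formyl group.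

What does the product look like? It has a five-membered ring of C5, O8, N2, C9 and C4. O8 stands between C5 and N2, and C9-N2 is the one double bond of the ring. C4 and C5 are stereocentres, each with one hydrogen.

Which parts stay as they are? The ethyl, acetyl and formyl groups are drawn alike on both sides, and their bonds take no part in the change.

What lies between the two sides? In the calculation, the reacting atoms C9, N2, O8, C5 and C4 form a ring of five atoms at the saddle point. How high is that saddle point?

Each number in a solvent rests on single points at the gas-phase geometries, in electronic energy at B3LYP-D3(BJ)/def2-SVP, and is set against the gas phase; the barrier is counted from the complex of the two partners; up to 0.5 kcal/mol counts as about the same. The calculation finds a barrier of 13.9 kcal/mol in the gas phase for this step.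

In acetonitrile the conductor-like model lowers the barrier by 1.6 kcal/mol and SMD lowers it by 1.5 kcal/mol. In toluene the conductor-like model lowers the barrier by 0.9 kcal/mol and SMD lowers it by 0.4 kcal/mol: the second counts as about the same as in the gas phase. Of the two solvents in the conductor-like model, acetonitrile gives the lower barrier, by 0.7 kcal/mol.

The charges are IAO charges. The labelled atoms are C9, N2 and O8 of the nitrile oxide and C4 and C5 of the unsaturated aldehyde, and at them C9-C4 and O8-C5 form, C4-C5 drops to a single bond, and C9-N2 is drawn triple in the reactant and double in the product. The labelled atoms bear 0.19 e less charge, whatever its sign, at the transition state than at the reactant end of the path. In every 100 steps computed alike whose labelled atoms bear over 0.10 e less charge, signs aside, at the transition state, acetonitrile in the conductor-like model lowers the barrier in 31, raises it in 33 and leaves it about the same in 36: this step belongs to the 31 with the lower barrier; in SMD acetonitrile lowers this step's barrier.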